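`CS[c:1]1o[cH:7][cH:2][cH:8]1.O=C(C(F)(F)F)[CH:5]=[CH2:6]`

Two bonds have to be made in this step: C1-C6 forms and C7-C5 forms, and no bond of either partner breaks. The furan `CS[c:1]1o[cH:7][cH:2][cH:8]1` carries its methylthio group on C1, next to the ring oxygen, and offers C1 and C7 as the ends of its four-carbon unit. The enone `O=C(C(F)(F)F)[CH:5]=[CH2:6]` brings the methylene carbon C6 and the carbon C5, which bears the trifluoroacetyl group. Within the furan, C1-C8 drops to a single bond, C2-C7 drops to a single bond, and C8-C2 rises to a double bond; in the enone, C6-C5 drops to a single bond. The product `CS[C@@:1]12O[C@@H:7]([CH:2]=[CH:8]1)[C@H:5](C(=O)C(F)(F)F)[CH2:6]2` is an oxygen-bridged bicycle with the sulfur substituent at the bridgehead C1. At the saddle point the reacting atoms form a ring of six atoms, and the approach located is the exo one with the enone s-cis.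

How high is the barrier of this cycloaddition, what does the reaction energy come to, and how far does each number depend on the level at which it is evaluated? A convention comes in at this point: barriers are counted from the separated molecules; unless something else is named they are given in electronic energy, in the gas phase, at B3LYP-D3(BJ)/def2-SVP. The saddle point and the minima on both sides were optimised at that level alone, and every other level enters as a single point on those structures. For the geometry's own level the calculation finds a barrier of 9.5 kcal/mol in electronic energy above the separated molecules at B3LYP-D3(BJ)/def2-SVP in the gas phase, alongside a reaction energy of -10.5 kcal/mol in electronic energy between the separate, relaxed molecules of the two sides at B3LYP-D3(BJ)/def2-SVP in the gas phase.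

The levels that keep the name of the first functional come next. One of them yields a barrier of 9.3 kcal/mol in electronic energy above the separated molecules at B3LYP-D3(BJ)/6-31G(d)//B3LYP-D3(BJ)/def2-SVP in the gas phase, and going from B3LYP-D3(BJ)/def2-SVP to B3LYP-D3(BJ)/6-31G(d)//B3LYP-D3(BJ)/def2-SVP, in electronic energy in the gas phase, moves the barrier, counted from the separated molecules, by 0.1 kcal/mol, which counts as about the same. Its companion value is a reaction energy of -12.0 kcal/mol in electronic energy between the separate, relaxed molecules of the two sides at B3LYP-D3(BJ)/6-31G(d)//B3LYP-D3(BJ)/def2-SVP in the gas phase. The next level in this family returns a barrier of 14.4 kcal/mol in electronic energy above the separated molecules at B3LYP-D3(BJ)/def2-TZVP//B3LYP-D3(BJ)/def2-SVP in the gas phase, and going from B3LYP-D3(BJ)/def2-SVP to B3LYP-D3(BJ)/def2-TZVP//B3LYP-D3(BJ)/def2-SVP, in electronic energy in the gas phase, raises the barrier, counted from the separated molecules, by 5.0 kcal/mol. Here the calculation has a reaction energy of -4.5 kcal/mol in electronic energy between the separate, relaxed molecules of the two sides at B3LYP-D3(BJ)/def2-TZVP//B3LYP-D3(BJ)/def2-SVP in the gas phase.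

Three further levels remain. The single point of the next one amounts to a barrier of 10.9 kcal/mol in electronic energy above the separated molecules at M06-2X/6-31G(d)//B3LYP-D3(BJ)/def2-SVP in the gas phase; going from B3LYP-D3(BJ)/def2-SVP to M06-2X/6-31G(d)//B3LYP-D3(BJ)/def2-SVP, in electronic energy in the gas phase, raises the barrier, counted from the separated molecules, by 1.5 kcal/mol. As for the two that are left, going from B3LYP-D3(BJ)/def2-SVP to ωB97X-D/6-311+G(d,p)//B3LYP-D3(BJ)/def2-SVP, in electronic energy in the gas phase, raises the barrier, counted from the separated molecules, by 5.0 kcal/mol. Finally, going from B3LYP-D3(BJ)/def2-SVP to ωB97M-V/def2-TZVP//B3LYP-D3(BJ)/def2-SVP, in electronic energy in the gas phase, raises the barrier, counted from the separated molecules, by 5.3 kcal/mol. Outside that comparison, ωB97M-V/def2-TZVP, which benchmarks usually find more accurate, gives this step a barrier of 14.8 kcal/mol and a reaction energy of -14.5 kcal/mol on the same geometries.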